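Two carbon-nitrogen bonds have to be made between the azide `COc1cccc([N:2]=[N+:6]=[N-:5])c1` and the alkyne `CO[C:8]#[CH:7]`, one at each end of the chain N2, N6, N5, and none is drawn as breaking. In the azide, N2 carries the aryl ring, N6 stands in the middle with its formal positive charge, and N5 is the terminal nitrogen with its formal negative charge. In the alkyne, C8 carries the methoxy group and C7 carries the hydrogen. Neither molecule has two like ends, so the two ends of the chain can meet the two carbons in two ways. On the substituted carbon at substituted nitrogen path, N2-C8 and N5-C7 form, as drawn in `COc1cccc([N:2]=[N+:6]=[N-:5])c1.CO[C:8]#[CH:7]>>COc1cccc(-[n:2]2[n:6][n:5][cH:7][c:8]2OC)c1`, and the ring closes to `COc1cccc(-[n:2]2[n:6][n:5][cH:7][c:8]2OC)c1`. On the substituted carbon at terminal nitrogen path, N2-C7 and N5-C8 form, as drawn in `COc1cccc([N:2]=[N+:6]=[N-:5])c1.CO[C:8]#[CH:7]>>COc1cccc(-[n:2]2[n:6][n:5][c:8](OC)[cH:7]2)c1`, and the ring closes to `COc1cccc(-[n:2]2[cH:7][c:8](OC)[n:5][n:6]2)c1`. The names of the two paths record where C8 goes: to N2 or to N5. Both products hold a five-membered ring made of N2, N6, N5, C7 and C8, and N6 takes part in neither new bond. The carbon-carbon triple bond of the alkyne stands in neither product. In one ring the methoxy-bearing carbon is bonded to the aryl-bearing nitrogen; in the other it is bonded to N5.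

Three questions now stand open. What do the two transition states look like? How high is each barrier? And in what do the two transition states differ, atom by atom?

Along the substituted carbon at substituted nitrogen path the reacting atoms form a ring of five atoms at the transition state. Its two new bonds can be compared directly in the optimised structure: N2-C8 at the transition state of the substituted carbon at substituted nitrogen path, 2.18 Å, and N5-C7, 2.20 Å, are about the same. The rival pairing gives a second pair of distances: N2-C7 at the transition state of the substituted carbon at terminal nitrogen path, 2.21 Å, is shorter than N5-C8, 2.25 Å. Charges are IAO charges and bond orders are Wiberg bond orders in the IAO basis, at B3LYP-D3(BJ)/def2-SVP. How far has each new bond come on its own path? At the transition state of the substituted carbon at substituted nitrogen path, N5-C7 and N2-C8 are about equally far along, and at the transition state of the substituted carbon at terminal nitrogen path, N2-C7 and N5-C8 are about equally far along. And where on each path does the transition state lie? The transition state is early in both paths.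

Now the heights of the two barriers. Energies are given in electronic energy at ωB97M-V/def2-TZVP//B3LYP-D3(BJ)/def2-SVP in the gas phase and a barrier is counted from the separated molecules, unless something else is named. In the calculation, going from the substituted carbon at substituted nitrogen path to the substituted carbon at terminal nitrogen path raises the barrier in electronic energy above the separated molecules at ωB97M-V/def2-TZVP//B3LYP-D3(BJ)/def2-SVP in the gas phase by 3.9 kcal/mol, from 18.5 kcal/mol to 22.4 kcal/mol. With both barriers in place, the substituted carbon at substituted nitrogen path is favoured over the substituted carbon at terminal nitrogen path, of the paths computed. The geometry optimisations carry energies of their own, and here the barrier in electronic energy above the separated molecules at B3LYP-D3(BJ)/def2-SVP in the gas phase on the substituted carbon at terminal nitrogen path, 15.7 kcal/mol, is higher than that on the substituted carbon at substituted nitrogen path, 12.6 kcal/mol. Each path also ends in its own product, and for the two product sides the reaction energy in electronic energy between the separate, relaxed molecules of the two sides at ωB97M-V/def2-TZVP//B3LYP-D3(BJ)/def2-SVP in the gas phase on the substituted carbon at terminal nitrogen path, -80.1 kcal/mol, is lower than that on the substituted carbon at substituted nitrogen path, -77.7 kcal/mol.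

Now the atoms. At the nitrogen bearing the aryl ring, the charge on N2 at the transition state of the substituted carbon at substituted nitrogen path, -0.17 e, and that at the transition state of the substituted carbon at terminal nitrogen path, -0.16 e, are about the same. Of the alkyne carbons, the methoxy-bearing atom and the hydrogen-bearing atom show 0.17 e on C8 at the transition state of the substituted carbon at substituted nitrogen path and -0.33 e on C7. The same two atoms show 0.13 e on C8 at the transition state of the substituted carbon at terminal nitrogen path and -0.27 e on C7. That leaves the terminal nitrogen, the atom that meets a different carbon on each path. The charge on N5 at the transition state of the substituted carbon at substituted nitrogen path, -0.13 e, is more positive than that at the transition state of the substituted carbon at terminal nitrogen path, -0.18 e. Does the charge on N5 go along with the barrier in this pair? In this pair the lower barrier in electronic energy above the separated molecules at ωB97M-V/def2-TZVP//B3LYP-D3(BJ)/def2-SVP in the gas phase goes with the less negative charge on N5 at the transition state.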